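At what point of its path does the saddle point of this step lie, and where does that place the step among the steps of its class?

At the reactant end of the path, before any bond has started to change, the molecule is `C/[C:6](=[CH:1]/[C:2](C(F)(F)F)=[O:3])[O:8][C:9](=O)c1ncco1`, and at the product end it is `C[C:6](/[CH:1]=[C:2](/C(F)(F)F)[O:3][C:9](=O)c1ncco1)=[O:8]`. The step drawn here, read from left to right, is a 1,5-shift of an acyl group between the two oxygens of an enol ester of a 1,3-dicarbonyl compound.

Take the reactant atom by atom. C6 carries a methyl group and O8, and it stands in a double bond to C1. C1 carries one hydrogen and is joined by a single bond to C2. C2 carries a trifluoromethyl group and stands in a double bond to O3, so this end of the molecule is a trifluoromethyl ketone. O8 is the ester oxygen: it links C6 to C9, the acyl carbon. C9 carries a carbonyl oxygen, which stays a carbonyl oxygen at both ends of the path, and an oxazole ring. That ring has five members, three carbons, one nitrogen and one oxygen, and it is bound through the carbon that stands between its nitrogen and its oxygen. The chain runs O3, C2, C1, C6, O8, with C9 on O8 at one end and O3 bare at the other.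

The step moves C9, with its carbonyl oxygen and its oxazole ring, from one end of that chain to the other. The new bond O3-C9 forms, and O8-C9 breaks. That makes one bond formed and one broken. The other four changes are changes of order along the chain: C2-C1 rises to a double bond, C6-O8 rises to a double bond, O3-C2 drops to a single bond, and C1-C6 drops to a single bond.

The product is again an enol ester. C6 now carries the methyl group and a double bond to O8, so that end is a methyl ketone. C2 carries the trifluoromethyl group, a double bond to C1 and a single bond to O3, and O3 links C2 to C9 as the new ester oxygen. C1 keeps its one hydrogen. The methyl group stays on C6 and the trifluoromethyl group stays on C2, so the acyl group leaves the end that bears the methyl group for the end that bears the trifluoromethyl group.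

A bond's progress is the share made of its change in Wiberg bond order from end to end of the path; the energies, electronic, in the gas phase, at B3LYP-D3(BJ)/def2-SVP, count from the minimum at the reactant end of the path. 16.1 kcal/mol up to the saddle point, +0.7 kcal/mol from end to end of the path. The saddle point in numbers: O3-C9 1.71 Å (bond order 0.50) and O8-C9 1.72 Å (bond order 0.49). There the two forming and breaking bonds have come 51% of their way on the mean; in its class, 73 steps computed alike, the median is 50% and eight of ten lie between 49% and 51%: this step lies at the upper edge of that span, within a point of its end. Cut in two at their median reaction energy, +0.3 kcal/mol, these steps stand so: the half with the lower reaction energies has its saddle points at a median of 50%, the other half at 51%: within a point of each other: in this class the two halves do not part; this step is of the half with the higher reaction energies. Over 87 classes computed alike the classes' saddle points lie at a median of 27% in the most downhill third of the classes, by their median reaction energies (-107.9 kcal/mol to -31.5 kcal/mol), of 39% in the middle third and of 51% in the third at the uphill end (-9.5 kcal/mol to +39.7 kcal/mol); this step's class, at +0.3 kcal/mol, stands in the last third; for related steps textbooks know this direction, the more downhill the earlier the saddle point, as the Hammond postulate. Eight of ten or more of the steps of this step's class keep within one point of its median; allow for as much on a next step of the class.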